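Which bonds have to be made and broken in `COC(=O)[C@:7]12[C@H](SC)C[C@H:8]([CH:9]=[N:1]1)[N:4]=[N:3]2>>COC(=O)[C:7]1=[N:1][CH:9]=[CH:8]C[C@H]1SC.[N:4]#[N:3]`, and what do I allow for on the barrier of a next step of this class?

Two bonds have to break, C7-N3 and N4-C8, and the other changes are changes of bond order between atoms already joined. The step drawn here, read from left to right, is a retro-Diels-Alder loss of dinitrogen from the bicyclic adduct of an azine and an alkene. The reactant is a bicycle with C7 and C8 as its bridgeheads. Three bridges of two atoms each link them: N3 and N4, joined by a double bond; N1 and C9, also joined by a double bond; and a saturated pair of carbons, one a methylene group on C8, the other a carbon on C7 that carries a methylthio group. Each pair of bridges makes a six-membered ring. C7 also bears the methyl ester group, and C8 bears one hydrogen. N3 and N4 leave as `N#N`, their bond now triple. C7-N1 rises to a double bond, C9-N1 drops to a single bond and C8-C9 rises to a double bond. What stays behind, `COC(=O)[C:7]1=[N:1][CH:9]=[CH:8]C[C@H]1SC`, is a single six-membered ring holding N1, with C7 as an imine carbon carrying the ester group, and C8 and C9 as alkene carbons with one hydrogen each.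

Geometries from B3LYP-D3(BJ)/def2-SVP; on them electronic energies in the gas phase, barriers from the reactant at its lowest located minimum. At B3LYP-D3(BJ)/def2-SVP this step's barrier is 5.5 kcal/mol, at B3LYP-D3(BJ)/def2-TZVP 3.9 kcal/mol: a move by -1.6 kcal/mol. That move has a median of -1.3 kcal/mol in its class (376 steps computed alike) and runs from -1.5 kcal/mol to -1.1 kcal/mol in eight of ten: this step lies under the lower end of that span. What carries over to a next step computed alike is the barrier at B3LYP-D3(BJ)/def2-SVP plus the class's median, with an allowance of 0.2 kcal/mol, as an estimate of the barrier at B3LYP-D3(BJ)/def2-TZVP: the sum lay that near in eight of ten or more of the steps counted. This step's own two misses: 1.6 kcal/mol with nothing added, 0.3 kcal/mol with the median added (4.2 kcal/mol against 3.9 kcal/mol); the second is outside the allowance. The 376 steps counted do not include this step.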